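Which bonds have to be made and broken in `O=[C:5]([CH:1]=[N+:4]=[N-:3])[CH2:7]Cc1ccccc1Cl>>[N:3]#[N:4].O=[C:5]=[CH:1][CH2:7]Cc1ccccc1Cl`? C7-C1 forms, C7-C5 breaks and C1-N4 breaks. Two other bonds change in the same step: C5-C1 rises to a double bond, and N4-N3, a double bond in the drawn reactant, is a triple bond in the drawn product.

What is the reactant, atom by atom? In `[N-:3]=[N+:4]=[CH:1][C:5](=O)[CH2:7]Cc1ccccc1Cl` the carbon C1 carries one hydrogen and the diazo group, with N4 bonded to C1 and N3 as the terminal atom. N4 bears a formal positive charge and N3 a formal negative one. C5 is the carbonyl carbon, with three neighbours: the oxygen, C1 and C7. C7 is a methylene carbon, joined to a second methylene group, and that one is joined to a benzene ring with a chlorine on the ring carbon next to the point of attachment.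

What becomes of the carbon chain? C7 leaves C5 and ends up on C1, taking the other methylene group and the ring with it. The chain that ran C1, C5, C7 in the reactant runs C5, C1, C7 in the product, so C1 now stands in the middle, where C5 stood.

What does that give? One molecule gives two. N4 and N3 depart as dinitrogen, `[N:3]#[N:4]`, with neither formal charge left on them. The remainder is the ketene `O=[C:5]=[CH:1][CH2:7]Cc1ccccc1Cl`: C5 keeps its oxygen, has C1 as its other neighbour, and is double-bonded to both. C1 still carries its hydrogen and holds C7 in place of N4. The ring and its chlorine take no part, and none of their bonds changes between the two sides.

How high is the saddle point between these two sides?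

Each number in a solvent rests on single points at the gas-phase geometries, in electronic energy at B3LYP-D3(BJ)/def2-SVP, and is set against the gas phase; the barrier is counted from the minimum at the reactant end of the path; up to 0.5 kcal/mol counts as about the same. The calculation finds for this step a barrier of 43.8 kcal/mol in the gas phase.

In acetonitrile the conductor-like model lowers the barrier by 0.4 kcal/mol and SMD raises it by 0.3 kcal/mol: both count as about the same as in the gas phase. In toluene the conductor-like model lowers the barrier by 0.3 kcal/mol and SMD raises it by 0.8 kcal/mol: the first counts as about the same as in the gas phase. Acetonitrile and toluene leave the barrier about where the other does, 0.1 kcal/mol apart, both in the conductor-like model.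

By charge is meant the IAO charge. As drawn, the labelled atoms are the diazo carbon C1, the nitrogens N4 and N3, the carbonyl carbon C5 and the methylene carbon C7; at them C7-C1 forms, C7-C5 and C1-N4 break, C5-C1 rises to a double bond and N4-N3 goes from a double to a triple bond. Signs aside, the labelled atoms bear 0.35 e less charge at the transition state than at the reactant end of the path. Of every 100 steps computed alike whose labelled atoms bear over 0.10 e less charge, signs aside, at the transition state, acetonitrile in the conductor-like model lowers the barrier in 31, leaves it about the same in 37 and raises it in 32: this step is one of the 37 with about the same barrier; in SMD acetonitrile leaves this step's barrier about the same. With the geometries unchanged, a better level, ωB97M-V/def2-TZVP, gives this step a gas-phase barrier of 33.7 kcal/mol.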